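Question: for the addition of `[CH:5]#[N+:7][CH2-:6]` to `C[N:8](C)/[CH:2]=[CH:3]/C=O`, which gives `CN(C)[C@H]1CN=C[C@@H]1C=O`, how high is the barrier, how long are the two forming bonds at the transition state, and where on the path does that state lie?

The forecaster could see the drawn structures, the list of bonds that change, the method and the medium; it could see no energy, no length and no bond order. To fix the names, partner A is `[CH:5]#[N+:7][CH2-:6]`, which bears C5, C6 and N7, and partner B is `C[N:8](C)/[CH:2]=[CH:3]/C=O`, which bears C2, C3 and N8. As drawn, C6 carries the formal negative charge and N7 the positive one. C2 carries the dimethylamino group through N8, and C3 carries the aldehyde group. The bonds C5-C3 and C6-C2 form, and the product holds a five-membered ring. The transition state treated here is the one with the aldehyde carbonyl group s-cis to the reacting double bond.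

The forecaster reasoned that C6 would act as the nucleophilic end of its molecule, which is probably mistaken, since in a simple nitrile ylide that end is usually the nitrile carbon, here C5. It reasoned that the amino group would push electron density toward C3 while the aldehyde group would pull it away, so that C2 should be the carbon that accepts a nucleophile. The forecaster therefore expected a short C6-C2 distance at the transition state, and it expected C5-C3 to be clearly the longer of the two. On the barrier, the forecaster argued that the amino group should damp the electrophilic character of the alkene, yet it thought that the ylide would be reactive enough to keep the step accessible. The forecaster also reasoned that a reaction trading two pi bonds for two sigma bonds should release much free energy, so that the transition state should come early, with the ring still open.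

Now the calculation, beginning with geometry. The optimised saddle point has C6-C2 at 2.26 Å at the transition state. On that distance, the forecast of 2.20 Å for C6-C2 is 0.06 Å shorter than the calculated value and counts as a hit. The other contact appears as C5-C3 at 2.44 Å. The forecast of 2.75 Å for C5-C3 is 0.31 Å longer than the calculated value. The saddle point carries a single imaginary frequency of 445i cm-1.

The energy needs its convention: what follows is free energy (low modes after Grimme, 1 M) at ωB97M-V/def2-TZVP on geometries from B3LYP-D3(BJ)/def2-SVP in the gas phase wherever nothing else is named, with each barrier counted from the separated molecules. With distortion and interaction separated, the 16.8 kcal/mol of electronic energy to distort partner A, the 9.7 kcal/mol of electronic energy to distort partner B and the electronic interaction energy of -18.1 kcal/mol between them add up to the barrier of 8.4 kcal/mol in electronic energy above the separated molecules at B3LYP-D3(BJ)/def2-SVP in the gas phase. The ring closure ends with a reaction energy in free energy (low modes after Grimme, 1 M) between the separate, relaxed molecules of the two sides at ωB97M-V/def2-TZVP//B3LYP-D3(BJ)/def2-SVP in the gas phase that comes to -44.1 kcal/mol. The climb itself comes out as a barrier of 22.4 kcal/mol in free energy (low modes after Grimme, 1 M) above the separated molecules at ωB97M-V/def2-TZVP//B3LYP-D3(BJ)/def2-SVP in the gas phase. For this quantity, the blind forecast of 17.0 kcal/mol for the barrier in free energy (low modes after Grimme, 1 M) above the separated molecules at ωB97M-V/def2-TZVP//B3LYP-D3(BJ)/def2-SVP in the gas phase lies 5.4 kcal/mol under the calculated value.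

What remains is the place of the saddle point on the path. For the terms used, bond orders are Wiberg bond orders in the IAO basis and charges are IAO charges, at B3LYP-D3(BJ)/def2-SVP. In the computed bond orders, C6-C2 stands at 35% of its change in bond order at the transition state, and C5-C3 stands at 23% of its change in bond order. Over both bonds, on average the two forming bonds stand at 29% of their change in bond order. As to position, the blind forecast that the transition state would be early holds: this is an early transition state.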